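The bonds that have to be made, and those whose order has to change, are read off the labels of `CC[N+:6](=[CH2:4])[O-:1].FC(F)(F)[C:9]#[CH:2]>>CC[N:6]1[CH2:4][CH:2]=[C:9](C(F)(F)F)[O:1]1`. As drawn, from left to right, this step is a 1,3-dipolar cycloaddition of a nitrone to an alkyne. C4-C2 and O1-C9 are the two new bonds, and each joins an atom of the nitrone to an atom of the alkyne. As drawn, C4-N6, a double bond in the nitrone, drops to a single bond, and the triple bond C2-C9 becomes a double bond. The nitrone `[CH2:4]=[N+:6]([O-:1])CC` has a reacting core of three heavy atoms, C4, N6 and O1, with N6 between the two ends. C4 is a methylene end, bearing two hydrogens beyond its double bond to N6. N6 carries the formal positive charge and an ethyl group, and O1 carries the formal negative charge and is bonded to N6 alone. The alkyne `[CH:2]#[C:9]C(F)(F)F` is terminal: C2 bears one hydrogen, and C9 bears the trifluoromethyl group. As drawn, the methylene carbon C4 is joined to the hydrogen-bearing C2, and O1 is joined to C9, the carbon with the trifluoromethyl group. The product `CC[N:6]1[CH2:4][CH:2]=[C:9](C(F)(F)F)[O:1]1` holds a new ring of five atoms, neutral at N6 and O1; its double bond is C2-C9, the ethyl group stays on N6 and the trifluoromethyl group stays on C9. Geometries from B3LYP-D3(BJ)/def2-SVP; on them electronic energies in the gas phase, barriers from the separated molecules. This step's barrier is 9.8 kcal/mol at B3LYP/def2-SVP and 3.3 kcal/mol at B3LYP-D3(BJ)/def2-SVP: it moves by -6.5 kcal/mol. Of its class 194 steps are computed alike: for them that move has a median of -7.7 kcal/mol, and eight of ten lie between -9.1 kcal/mol and -6.1 kcal/mol: this step lies inside that span. For a next step of this class computed alike: add the class's median to the barrier at B3LYP/def2-SVP and allow for 1.6 kcal/mol: so near the sum came to the barrier at B3LYP-D3(BJ)/def2-SVP in eight of ten or more of these steps. For this step too the sum came within the allowance: 2.1 kcal/mol, 1.2 kcal/mol from its barrier at B3LYP-D3(BJ)/def2-SVP.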